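`N#CC[C:5]#[N+:4][S-:1].C[C:2](C)=[N:3]C1CC1`

What does a cyanomethyl group on C5, in place of a methyl group, do to this ring-forming step?

I start from the drawing of the cyanomethyl member: `N#CC[C:5]#[N+:4][S-:1].C[C:2](C)=[N:3]C1CC1>>C[C:2]1(C)[S:1][N:4]=[C:5](CC#N)[N:3]1C1CC1`. The methyl member starts from `CC#[N+][S-]` and meets the same `CC(C)=NC1CC1`. Its product is `CC1=NSC(C)(C)N1C1CC1`.

I read the atoms. S1 is bonded to N4 and carries the negative formal charge. N4 carries the positive one and is triple-bonded to C5. In the other molecule, C2 is double-bonded to N3. C2 bears two methyl groups, and N3 bears the cyclopropyl ring.

Two bonds form: C5-N3 and S1-C2. N3-C2 drops to a single bond. C5-N4 is drawn triple in the reactant and double in the product. The ring closes through S1, N4, C5, N3 and C2.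

Now the change. The varied group stands directly on C5, and C5 gains a bond in this step. So the change sits on a reacting atom, and nothing else differs.

That leaves me with open questions. How high is each barrier? Does the group touch C5-N3 alone, or S1-C2 as well? How evenly do the two bonds change in each member? Where does each step end?

Barriers come first, under one convention: unless the sentence names something else, read every energy as electronic energy at ωB97M-V/def2-TZVP on geometries from B3LYP-D3(BJ)/def2-SVP in the gas phase and every barrier as measured from the separated molecules. In the calculation, going from the cyanomethyl member to the methyl member raises the barrier in electronic energy above the separated molecules at ωB97M-V/def2-TZVP//B3LYP-D3(BJ)/def2-SVP in the gas phase by 4.2 kcal/mol, from -0.6 kcal/mol to 3.6 kcal/mol.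

Next I go to the transition states, and I fix my measure of progress. By bond order is meant the Wiberg bond order in the IAO basis, at B3LYP-D3(BJ)/def2-SVP.

The group stands on C5. The bond to ask about next is C5-N3. Has it come equally far in the two members? Then S1-C2, the new bond that does not touch C5: how far has that one come? The two members are about the same in the mean share of their change in bond order that the two forming bonds have made, the share of its change in bond order that C5-N3 has made and the share of its change in bond order that S1-C2 has made, all at the transition state.

I stay with the cyanomethyl member for a moment. How do its two new bonds stand against each other? At the transition state of the cyanomethyl member, S1-C2 is less advanced than C5-N3.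

Where on the path do the two saddle points sit? The transition state is early in both members.

Now the evenness of the two bond changes, member against member. The synchronicity at the transition state of the methyl member, 0.73, is larger than that at the transition state of the cyanomethyl member, 0.61.

I move on to the end of the step. Both products hold the closed ring, and only the group on C5 tells them apart. As computed, the reaction energy in electronic energy between the separate, relaxed molecules of the two sides at ωB97M-V/def2-TZVP//B3LYP-D3(BJ)/def2-SVP in the gas phase for the methyl member, -45.8 kcal/mol, is higher than that for the cyanomethyl member, -55.3 kcal/mol.

A last look at the barriers, this time with the energies taken at the level of the geometries. Computed that way, the barrier in electronic energy above the separated molecules at B3LYP-D3(BJ)/def2-SVP in the gas phase for the cyanomethyl member, -4.2 kcal/mol, is lower than that for the methyl member, 0.3 kcal/mol.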